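The forecaster could see the drawn structures, the two bonds that change, the level, the medium and what was asked. It could see no number from the calculation, neither a barrier nor a length.

The step as drawn is `c1(F)c(COc2ccc3C[N:8](CCC[CH2:1][Br:2])[C@@H](CSc3c2)C(N)=O)cccc1>>C1CC[CH2:1][N+:8]12Cc1ccc(OCc3ccccc3F)cc1SC[C@H]2C(=O)N.[Br-:2]`. What happens here is a ring closure in which an amine displaces bromide from its own chain.

Reading the reactant, the ring nitrogen N8 carries a chain of four carbons that ends in C1, and C1 bears Br2. The other neighbours of N8 are a ring carbon with the carboxamide group and a methylene group on the fused benzene ring. N8-C1 forms and C1-Br2 breaks. In the product N8 has four carbon neighbours and a positive charge, and the bromine is a bromide anion.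

The forecaster reasoned that a cation and an anion would have to grow out of neutral groups, and that this charge would be paid for almost entirely in the transition state. It thought bromide a good leaving group and C1 an open primary carbon; it reasoned that both should lower the cost. The forecaster thought N8 somewhat hindered and less basic than a simple amine. The forecaster assumed that the tether would freeze only a few rotors, so the free energy barrier should sit only slightly above the electronic one. From these costs and savings the forecaster guessed one figure for the barrier. It expected C1-Br2 to be strongly stretched at the saddle point, since much charge should separate before the ions could gain from their attraction. It expected N8-C1 to be fairly advanced there.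

For the height of the step, gas-phase free energy (low modes treated after Grimme, 1 atm and 298 K) is meant, counted from the starting minimum, unless noted. The source of both energies and geometries is OrbMol v2 (a neural network potential). The calculated step needs a 30.5 kcal/mol barrier. The blind guess of 22.0 kcal/mol for the barrier turned out 8.5 kcal/mol too low. Next comes a -2.1 kcal/mol reaction energy, between the path's two minima, with the products together as an ion pair. A single initial conformer lies behind the barrier.

Now the two bonds. GFN2-xTB gave the Wiberg bond orders. The saddle point shows an N8-C1 bond order of 0.36 in the transition structure and a C1-Br2 bond order of 0.53.

On the breaking bond, the reactant has C1-Br2 measuring 1.95 Å in the path's first minimum. The computed saddle point shows C1-Br2 measuring 2.50 Å at the saddle. The forecast of 2.55 Å for C1-Br2 proved 0.05 Å too long.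

Turning to the new bond, the product has N8-C1 at 1.52 Å at the end of the path. The saddle point has N8-C1 measuring 1.99 Å at the transition state. The forecast of 2.05 Å for N8-C1 turned out 0.06 Å too long. The potential imitates ωB97M-V/def2-TZVPD.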